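The structures as drawn, `C[C:6]([CH3:7])=[CH:4]/[C:9](C)=[N:8]/c1ccncc1>>C[C:6](=[CH2:7])/[CH:4]=[C:9](/C)[NH:8]c1ccncc1`, put a pyridyl ring on the imine nitrogen N8 and a methyl group on C9, while C6 bears two methyl groups, one of which is C7 with its hydrogen H7. C4 carries one hydrogen and links C6 to C9. H7-C7 breaks and H7-N8 forms. C7-C6 and C4-C9 each rise to a double bond, and C6-C4 and C9-N8 each drop to a single bond.

As drawn, from left to right, this step is a [1,5] sigmatropic shift of hydrogen from a methyl group, cis to the imine carbon and facing the lone pair of nitrogen, to the nitrogen of a 1-azadiene, giving a dienamine.

The forecaster reasoned that the hydrogen would have to be bonded partly to two atoms at once. It expected the chain to fold into a ring for this, and it thought the strong carbon-hydrogen bond a further cost. The forecaster expected nitrogen to help somewhat as the acceptor, because its lone pair and the polarity of the carbon-nitrogen double bond should make it a better terminus. It reasoned that the aryl group on N8 could delocalize developing charge. The barrier was expected to lie somewhat below that of an all-carbon diene. For the overall energy, the forecaster reasoned that imine forms should be a little more stable than their enamine tautomers. It expected the reactant's more substituted alkene to favour that side, against the terminal methylene of the product. The new H7-N8 bond and the extended conjugation of the nitrogen lone pair should compensate only in part, and the forecaster expected the step to be mildly uphill.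

For the numbers, here the level is ωB97M-V/def2-TZVP//B3LYP-D3(BJ)/def2-SVP in the gas phase, energies are told in electronic energy and a barrier is measured from the reactant at its lowest located minimum, save where something else is named. The calculation finds a barrier of 29.2 kcal/mol above the reactant at its lowest located minimum, in electronic energy at ωB97M-V/def2-TZVP//B3LYP-D3(BJ)/def2-SVP in the gas phase. Concerning this climb, the blind forecast of 32.0 kcal/mol for the barrier in electronic energy above the reactant at its lowest located minimum at ωB97M-V/def2-TZVP//B3LYP-D3(BJ)/def2-SVP in the gas phase turned out 2.8 kcal/mol too high.

Zero-point energy is the vibrational energy that a molecule keeps even in its lowest vibrational state. With that term included, the saddle point stands at a barrier of 26.4 kcal/mol above the reactant at its lowest located minimum, in electronic energy with zero-point energy at ωB97M-V/def2-TZVP//B3LYP-D3(BJ)/def2-SVP in the gas phase. Enthalpy comes next, with a barrier of 25.9 kcal/mol above the reactant at its lowest located minimum, in enthalpy at ωB97M-V/def2-TZVP//B3LYP-D3(BJ)/def2-SVP in the gas phase. Free energy follows, with a barrier of 27.6 kcal/mol above the reactant at its lowest located minimum, in free energy (harmonic, 1 atm) at ωB97M-V/def2-TZVP//B3LYP-D3(BJ)/def2-SVP in the gas phase. The treatment of the low modes brings a barrier of 27.1 kcal/mol above the reactant at its lowest located minimum, in free energy (low modes after Grimme, 1 atm) at ωB97M-V/def2-TZVP//B3LYP-D3(BJ)/def2-SVP in the gas phase. For the standard state, the harmonic treatment has a barrier of 27.6 kcal/mol above the reactant at its lowest located minimum, in free energy (harmonic, 1 M) at ωB97M-V/def2-TZVP//B3LYP-D3(BJ)/def2-SVP in the gas phase. The low-mode treatment has a barrier of 27.1 kcal/mol above the reactant at its lowest located minimum, in free energy (low modes after Grimme, 1 M) at ωB97M-V/def2-TZVP//B3LYP-D3(BJ)/def2-SVP in the gas phase.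

The path's own end serves as a further starting point, with a barrier of 29.2 kcal/mol above the minimum at the reactant end of the path, in electronic energy at ωB97M-V/def2-TZVP//B3LYP-D3(BJ)/def2-SVP in the gas phase.

The step ends at a reaction energy that comes to 4.6 kcal/mol between the minima at the two ends of the path, in electronic energy at ωB97M-V/def2-TZVP//B3LYP-D3(BJ)/def2-SVP in the gas phase. The calculation also has a reaction energy that comes to 4.6 kcal/mol between the reactant and the product, each at its lowest located minimum, in electronic energy at ωB97M-V/def2-TZVP//B3LYP-D3(BJ)/def2-SVP in the gas phase. Beside these stands a reaction energy that comes to 3.1 kcal/mol between the minima at the two ends of the path, in electronic energy at B3LYP-D3(BJ)/def2-SVP in the gas phase. The blind forecast of 4.0 kcal/mol for the reaction energy in electronic energy between the reactant and the product, each at its lowest located minimum at ωB97M-V/def2-TZVP//B3LYP-D3(BJ)/def2-SVP in the gas phase turned out 0.6 kcal/mol too low, which counts as a hit.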